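How does the trifluoromethyl member, `FC(F)(F)/[CH:8]=[CH:1]/[CH:6]=[CH2:9].N#Cc1cccc([CH:5]=[O:4])c1>>N#Cc1cccc([C@@H:5]2[CH2:9][CH:6]=[CH:1][C@H:8](C(F)(F)F)[O:4]2)c1`, differ in barrier and transition state from the hydrogen member, `[CH2:9]=[CH:6][CH:1]=[CH2:8].N#Cc1cccc([CH:5]=[O:4])c1>>N#Cc1cccc([C@H:5]2[CH2:9][CH:6]=[CH:1][CH2:8][O:4]2)c1`, which carries a hydrogen in place of the group on C8?

The structures show where the change sits. C8 is a terminus of the four-carbon chain, and in the trifluoromethyl member the group stands directly on it. C8 is therefore an atom that gains a bond. The other terminus, C9, is a methylene end in both members. The partner is the same aldehyde in both: C5 is its carbonyl carbon, O4 its oxygen, and C5 bears the aryl ring with the cyano group. Two bonds form, C9-C5 and C8-O4, and a ring of six atoms closes. C6-C1 rises to a double bond, while C5-O4, C9-C6 and C1-C8 each drop to a single bond.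

The forecaster reasoned that electron density should flow from the diene into the carbonyl group. It pictured growing positive character on C8 during the approach of O4. The trifluoromethyl group was thought to draw electrons away inductively. That group would weaken the interaction of the diene's filled orbitals with the empty carbonyl orbital, and it would also destabilize the positive character on C8. The forecaster concluded that this electronic deactivation would decide the comparison. It expected the hydrogen member to have the lower barrier, by a gap such as a clearly deactivated diene would show.

Energies are given in electronic energy at ωB97M-V/def2-TZVP//B3LYP-D3(BJ)/def2-SVP in the gas phase and a barrier is counted from the separated molecules, unless something else is named. The blind forecast that the hydrogen member would have the lower barrier holds: the barrier in electronic energy above the separated molecules at ωB97M-V/def2-TZVP//B3LYP-D3(BJ)/def2-SVP in the gas phase for the hydrogen member, 24.3 kcal/mol, is lower than that for the trifluoromethyl member, 25.6 kcal/mol. As to the size of the gap, the blind forecast of 4.0 kcal/mol for the gap by which the hydrogen member would lie below the other, both barriers taken in electronic energy above the separated molecules at ωB97M-V/def2-TZVP//B3LYP-D3(BJ)/def2-SVP in the gas phase, came out 2.7 kcal/mol too large. In the calculation, the barrier in electronic energy above the separated molecules at ωB97M-V/def2-TZVP//B3LYP-D3(BJ)/def2-SVP in the gas phase of the trifluoromethyl member lies 1.3 kcal/mol above that of the hydrogen member.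

The transition state of each member is endo, with the reacting atoms in a ring of six atoms. By bond order is meant the Wiberg bond order in the IAO basis, at B3LYP-D3(BJ)/def2-SVP. The bond to ask about is C8-O4, at the carbon that bears the group, and then C9-C5 at the methylene end. In the optimised structures, the two members are about the same in the C9-C5 distance, the C8-O4 distance, the mean share of their change in bond order that the two forming bonds have made and the synchronicity, all at the transition state. Bond by bond, C9-C5 and C8-O4 are about equally far along at the transition state of the trifluoromethyl member, and C9-C5 and C8-O4 are about equally far along at the transition state of the hydrogen member. Along the path, the transition state is central in both members.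

At the end of the step, the reaction energy in electronic energy between the separate, relaxed molecules of the two sides at ωB97M-V/def2-TZVP//B3LYP-D3(BJ)/def2-SVP in the gas phase for the hydrogen member, -25.6 kcal/mol, and that for the trifluoromethyl member, -25.5 kcal/mol, are about the same. For the barrier once more, the barrier in electronic energy above the separated molecules at B3LYP-D3(BJ)/def2-SVP in the gas phase for the hydrogen member, 19.2 kcal/mol, and that for the trifluoromethyl member, 19.9 kcal/mol, are about the same.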